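As drawn, the diene `O=[N+]([O-])/[CH:1]=[CH:9]/[CH:3]=[CH2:4]` carries a nitro group on C1, while its other terminus C4 is an unsubstituted methylene end. The alkene partner `O=C(C(F)(F)F)[CH:8]=[CH2:7]` bears a trifluoroacetyl group on C8, and C7 is a plain methylene carbon. In the product `O=C(C(F)(F)F)[C@@H:8]1[CH2:4][CH:3]=[CH:9][C@@H:1]([N+](=O)[O-])[CH2:7]1` C4-C8 and C1-C7 are new bonds, so a cyclohexene ring closes. At the saddle point the reacting atoms form a ring of six, in the exo arrangement, with the trifluoroacetyl carbonyl group s-cis to the C7-C8 double bond.

The forecaster reasoned that both partners carry electron-withdrawing groups, so that their electronic match should be weak. It reasoned that the barrier should therefore stand above that of a typical activated cycloaddition of this kind. For the reaction energy, the forecaster argued that trading two pi bonds for two sigma bonds in an unstrained ring should release much energy, and that some conjugation of the nitro and trifluoroacetyl groups would be given up.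

A convention comes before any energy: unless something else is named, an energy here is an electronic energy at ωB97M-V/def2-TZVP on geometries from B3LYP-D3(BJ)/def2-SVP in the gas phase, and a barrier is counted from the separated molecules. For this saddle point the calculation gives a barrier in electronic energy above the separated molecules at ωB97M-V/def2-TZVP//B3LYP-D3(BJ)/def2-SVP in the gas phase that comes to 15.5 kcal/mol. On the height of the climb, the blind forecast of 18.5 kcal/mol for the barrier in electronic energy above the separated molecules at ωB97M-V/def2-TZVP//B3LYP-D3(BJ)/def2-SVP in the gas phase was 3.0 kcal/mol too high. The blind forecast of -33.0 kcal/mol for the reaction energy in electronic energy between the separate, relaxed molecules of the two sides at ωB97M-V/def2-TZVP//B3LYP-D3(BJ)/def2-SVP in the gas phase was 14.8 kcal/mol too high.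

The same saddle point can be quoted in other kinds of energy. With vibrations included at their lowest level, one obtains a barrier in electronic energy with zero-point energy above the separated molecules at ωB97M-V/def2-TZVP//B3LYP-D3(BJ)/def2-SVP in the gas phase that comes to 17.4 kcal/mol. The thermal step leads to a barrier in enthalpy above the separated molecules at ωB97M-V/def2-TZVP//B3LYP-D3(BJ)/def2-SVP in the gas phase that comes to 16.6 kcal/mol. Next comes a barrier in free energy (harmonic, 1 atm) above the separated molecules at ωB97M-V/def2-TZVP//B3LYP-D3(BJ)/def2-SVP in the gas phase that comes to 30.8 kcal/mol. In the treatment of low modes after Grimme, the entropy of each vibration is interpolated between a harmonic oscillator and a free rotor, approaching the rotor as the vibration softens, while zero-point energy and enthalpy remain harmonic. With that treatment the computed value is a barrier in free energy (low modes after Grimme, 1 atm) above the separated molecules at ωB97M-V/def2-TZVP//B3LYP-D3(BJ)/def2-SVP in the gas phase that comes to 31.7 kcal/mol. A change of standard state on the harmonic side yields a barrier in free energy (harmonic, 1 M) above the separated molecules at ωB97M-V/def2-TZVP//B3LYP-D3(BJ)/def2-SVP in the gas phase that comes to 28.9 kcal/mol.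

The remaining choice is the starting point of the count. The two partners can also be taken as the complex they form, and the result is then a barrier in electronic energy above the complex of the two partners at ωB97M-V/def2-TZVP//B3LYP-D3(BJ)/def2-SVP in the gas phase that comes to 18.1 kcal/mol.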